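`CO[C:1]([O:4][C@@H:9](c1ccc(Cl)cc1)[CH:5]=[CH2:8])=[CH2:6]`

Start from the reactant as drawn. C1 carries a methoxy group and O4, and it is doubly bonded to the methylene end C6. O4 is joined to C9, which bears a hydrogen, a para-chlorophenyl ring and a vinyl group whose inner carbon is C5 and whose methylene end is C8. The step as drawn is `CO[C:1]([O:4][C@@H:9](c1ccc(Cl)cc1)[CH:5]=[CH2:8])=[CH2:6]>>CO[C:1](=[O:4])[CH2:6][CH2:8]/[CH:5]=[CH:9]\c1ccc(Cl)cc1`. As drawn, from left to right, this step is a Claisen-type [3,3]-sigmatropic rearrangement of an allyl vinyl or allyl aryl ether, sulfide or amine. C6-C8 forms and O4-C9 breaks. C1-O4 rises to a double bond, C9-C5 rises to a double bond, C6-C1 drops to a single bond and C5-C8 drops to a single bond. The product is a methyl ester whose new alkene has the ring and the chain cis. C1, O4, C9, C5, C8 and C6 make a ring of six atoms at the saddle point, and that ring has the shape of a boat.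

From the structures one would expect the extra oxygen donor on C1 to ease the loosening of O4-C9. The forecaster reasoned that the aryl group on C9 should take up partial positive character there. The forecaster expected only a minor influence from the chlorine. The forecaster judged that the boat should cost more than a chair path. The forecaster argued that trading a carbon-oxygen single bond and a carbon-carbon double bond for a carbon-carbon single bond and a carbonyl should be a downhill exchange. Conjugation of the new alkene with the ring should add to that gain, while the cis geometry should forfeit part of it.

How high is the barrier? Unless something else is named, an energy here is an electronic energy at ωB97M-V/def2-TZVP on geometries from B3LYP-D3(BJ)/def2-SVP in the gas phase and a barrier is counted from the reactant at its lowest located minimum. The climb to the saddle point comes out as a 27.7 kcal/mol barrier in electronic energy above the reactant at its lowest located minimum at ωB97M-V/def2-TZVP//B3LYP-D3(BJ)/def2-SVP in the gas phase. The blind forecast of 28.0 kcal/mol for the barrier in electronic energy above the reactant at its lowest located minimum at ωB97M-V/def2-TZVP//B3LYP-D3(BJ)/def2-SVP in the gas phase came out 0.3 kcal/mol too high, which counts as a hit.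

That figure is one of several for the same saddle point. Next in line stands a 26.3 kcal/mol barrier in electronic energy with zero-point energy above the reactant at its lowest located minimum at ωB97M-V/def2-TZVP//B3LYP-D3(BJ)/def2-SVP in the gas phase. The barrier, counted from the reactant at its lowest located minimum, falls by 1.4 kcal/mol when electronic energy with zero-point energy takes the place of electronic energy at B3LYP-D3(BJ)/def2-SVP in the gas phase. The enthalpy of activation is the difference in enthalpy between the saddle point and the reactant, that is, the electronic energy difference with zero-point energy and thermal energy terms added. Enthalpy brings a 26.1 kcal/mol barrier in enthalpy above the reactant at its lowest located minimum at ωB97M-V/def2-TZVP//B3LYP-D3(BJ)/def2-SVP in the gas phase. The barrier, counted from the reactant at its lowest located minimum, falls by 1.6 kcal/mol when enthalpy takes the place of electronic energy at B3LYP-D3(BJ)/def2-SVP in the gas phase. Free energy comes next, with a 27.1 kcal/mol barrier in free energy (harmonic, 1 atm) above the reactant at its lowest located minimum at ωB97M-V/def2-TZVP//B3LYP-D3(BJ)/def2-SVP in the gas phase. The barrier, counted from the reactant at its lowest located minimum, moves by 0.6 kcal/mol when free energy (harmonic, 1 atm) takes the place of electronic energy at B3LYP-D3(BJ)/def2-SVP in the gas phase: the two values count as about the same. The other standard state gives a 27.1 kcal/mol barrier in free energy (harmonic, 1 M) above the reactant at its lowest located minimum at ωB97M-V/def2-TZVP//B3LYP-D3(BJ)/def2-SVP in the gas phase. The treatment of low modes brings a 26.7 kcal/mol barrier in free energy (low modes after Grimme, 1 atm) above the reactant at its lowest located minimum at ωB97M-V/def2-TZVP//B3LYP-D3(BJ)/def2-SVP in the gas phase. The barrier, counted from the reactant at its lowest located minimum, moves by 1.0 kcal/mol when free energy (low modes after Grimme, 1 atm) takes the place of electronic energy at B3LYP-D3(BJ)/def2-SVP in the gas phase: the two values count as about the same. With the other standard state, the entry is a 26.7 kcal/mol barrier in free energy (low modes after Grimme, 1 M) above the reactant at its lowest located minimum at ωB97M-V/def2-TZVP//B3LYP-D3(BJ)/def2-SVP in the gas phase.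

The geometries can also stay fixed while the method changes. On the geometries optimised at B3LYP-D3(BJ)/def2-SVP, the saddle point's and those of the minima on both sides, the barrier in electronic energy above the reactant at its lowest located minimum in the gas phase comes to 21.0 kcal/mol at B3LYP-D3(BJ)/def2-SVP, 21.0 kcal/mol at B3LYP/6-31G(d), 20.1 kcal/mol at B3LYP-D3(BJ)/def2-TZVP, 27.1 kcal/mol at ωB97X-D/def2-TZVP and 27.7 kcal/mol at ωB97M-V/def2-TZVP. Against the geometry's own level, in electronic energy in the gas phase, the change from B3LYP-D3(BJ)/def2-SVP to B3LYP/6-31G(d)//B3LYP-D3(BJ)/def2-SVP moves the barrier, counted from the reactant at its lowest located minimum, by 0.0 kcal/mol: the two values count as about the same. Likewise, in electronic energy in the gas phase, the change from B3LYP-D3(BJ)/def2-SVP to B3LYP-D3(BJ)/def2-TZVP//B3LYP-D3(BJ)/def2-SVP moves the barrier, counted from the reactant at its lowest located minimum, by 0.9 kcal/mol: the two values count as about the same. In the third comparison, in electronic energy in the gas phase, the change from B3LYP-D3(BJ)/def2-SVP to ωB97X-D/def2-TZVP//B3LYP-D3(BJ)/def2-SVP raises the barrier, counted from the reactant at its lowest located minimum, by 6.1 kcal/mol.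

The path then runs on to the ester. The step ends on a reaction energy of -40.8 kcal/mol in electronic energy between the minima at the two ends of the path at ωB97M-V/def2-TZVP//B3LYP-D3(BJ)/def2-SVP in the gas phase. Its counterpart is a reaction energy of -41.0 kcal/mol in electronic energy between the minima at the two ends of the path at B3LYP-D3(BJ)/def2-SVP in the gas phase. The calculation also gives a reaction energy of -36.4 kcal/mol in electronic energy between the reactant and the product, each at its lowest located minimum at ωB97M-V/def2-TZVP//B3LYP-D3(BJ)/def2-SVP in the gas phase. The blind forecast of -28.0 kcal/mol for the reaction energy in electronic energy between the reactant and the product, each at its lowest located minimum at ωB97M-V/def2-TZVP//B3LYP-D3(BJ)/def2-SVP in the gas phase came out 8.4 kcal/mol too high.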